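What sits at the reacting atoms as drawn? In `C[S:9]C`, S9 carries two methyl groups and nothing else. In `C1CC1[C:3](=[O:4])[O:1][OH:8]`, C3 carries a cyclopropyl group, a ring of three carbons, and is double-bonded to O4. Its third bond goes to O1, the inner oxygen of the peroxy chain. O1 is joined to O8, and O8 is the outer oxygen, which carries H8.

What does the reaction look like from end to end? It is drawn as `C[S:9]C.C1CC1[C:3](=[O:4])[O:1][OH:8]>>C[S:9](C)=[O:8].C1CC1[C:3]([OH:4])=[O:1]`.

As drawn, from left to right, this step is an oxidation of a sulfide or thiophene at sulfur by a peracid.

Which oxygen does sulfur take up? S9 takes up O8, the outer oxygen, so S9-O8 forms. The peroxy link is lost at the same atom: O8-O1 breaks, and O1 stays behind on C3.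

Does H8 stay on O8? It does not. O8-H8 breaks and H8-O4 forms, so the hydrogen passes from the outer peroxy oxygen to the oxygen that is double-bonded to C3 in the peracid. Two bonds therefore form and two break in this one drawn change, and O8 gives up both of its bonds.

What happens around C3? O1-C3 rises to a double bond and C3-O4 drops to a single bond.

What stays as drawn? The two methyl groups remain on S9, and the cyclopropyl group remains on C3, with its ring intact.

What is new in the products? In `C[S:9](C)=[O:8]`, sulfur now bears O8, drawn with a double bond. In `[O:1]=[C:3]([OH:4])C1CC1`, C3 now bears a carboxylic acid group, with O1 as its carbonyl oxygen and the former H8 on O4.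

Both barriers are electronic energies in the gas phase, counted from the separated molecules, on geometries from B3LYP-D3(BJ)/def2-SVP.

At B3LYP-D3(BJ)/def2-SVP this step's barrier is 4.6 kcal/mol, at B3LYP-D3(BJ)/def2-TZVP 4.2 kcal/mol: a move by -0.4 kcal/mol.

The class's own record, 68 steps computed alike: a median move of +0.6 kcal/mol, eight of ten from -0.5 kcal/mol to +2.1 kcal/mol: this step lies inside that span.

In eight of ten or more of these steps the class's median, added to the barrier at B3LYP-D3(BJ)/def2-SVP, gave the barrier at B3LYP-D3(BJ)/def2-TZVP to within 1.5 kcal/mol: on a next step of the class computed alike allow for that much.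

For this step too the sum came within the allowance: 5.2 kcal/mol, 1.0 kcal/mol from its barrier at B3LYP-D3(BJ)/def2-TZVP; without the median added the miss is 0.4 kcal/mol; this step is itself among the 68 steps counted.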